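The forecaster could see the structures, the bonds that change, the level and the medium. It could see no number of the calculation. I start from the same drawing, so I read that drawing myself.

Here it is: `CC(C)/[CH:5]=[S+:3]/[O-:9].C[C:1](C1CC1)=[CH2:7]>>CC(C)[C@@H:5]1[S:3][O:9][C@:1](C)(C2CC2)[CH2:7]1`.

As drawn, from left to right, this step is a 1,3-dipolar cycloaddition of a sulfine (a thiocarbonyl oxide) to an alkene.

Partner A is `CC(C)/[CH:5]=[S+:3]/[O-:9]`, which bears S3, C5 and O9, and partner B is `[CH2:7]=[C:1](C)C1CC1`, which bears C1 and C7.

C5 carries an isopropyl group and a double bond to S3. S3 bears a formal positive charge, and O9 bears a formal negative charge. C1 carries a methyl group and a cyclopropyl group. C7 is a bare methylene end, double-bonded to C1. Two bonds form: C5-C7 and O9-C1. C5-S3 drops to a single bond, and C7-C1 drops to a single bond. The product ring has five atoms: C5, S3, O9, C1 and C7.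

Now the forecaster's reasoning, step by step. The forecaster reasoned that the methyl and cyclopropyl groups would both stabilize positive charge at C1. The forecaster reasoned that C5 should attack C7, and it reasoned that O9 should close onto C1. The forecaster expected C5-C7 to be the shorter contact at the transition state. It guessed a length for each of the two bonds. The forecaster thought the sulfine a fairly reactive partner, but it reasoned that the alkene was unactivated. The forecaster guessed a barrier from that pairing. The forecaster reasoned that the step should be strongly exothermic. The forecaster concluded that the transition state would be central.

Now the calculation, one item at a time. I start with the shape of the path. The path runs in one stage. The saddle point has a single imaginary frequency of 363i cm-1. Of the stretching of the two forming bonds in the imaginary mode, C5-C7 makes up 65%.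

Lengths come next. The optimised structure has a C5-C7 distance of 2.17 Å at the transition state. The forecast of 2.20 Å for C5-C7 came out 0.03 Å too long, which counts as a hit. The other forming bond comes in with an O9-C1 distance of 2.35 Å. The forecast of 2.40 Å for O9-C1 came out 0.05 Å too long, which counts as a hit. I follow the path to the closed ring, which has a C5-C7 distance of 1.54 Å at the product end of the path and an O9-C1 distance of 1.45 Å.

I turn to energy, and I fix the convention before anything else. Unless something else is named, an energy here is an electronic energy at ωB97M-V/def2-TZVP on geometries from B3LYP-D3(BJ)/def2-SVP in the gas phase, and a barrier is counted from the separated molecules. I split the saddle point into its two partners and ask what each shape costs. The electronic distortion energy of partner A at B3LYP-D3(BJ)/def2-SVP in the gas phase, 13.8 kcal/mol, is larger than that of partner B, 7.0 kcal/mol. The two partners then meet with an electronic interaction energy of -15.3 kcal/mol between the two distorted partners at the transition state at B3LYP-D3(BJ)/def2-SVP in the gas phase. I take the orbitals next. The gap from the HOMO of partner B to the LUMO of partner A at B3LYP-D3(BJ)/def2-SVP, 4.7 eV, is smaller than the gap from the HOMO of partner A to the LUMO of partner B at B3LYP-D3(BJ)/def2-SVP, 7.1 eV.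

Now the barrier. The climb comes out as a 5.4 kcal/mol barrier in electronic energy above the separated molecules at B3LYP-D3(BJ)/def2-SVP in the gas phase. I carry forward a 16.3 kcal/mol barrier in electronic energy above the separated molecules at ωB97M-V/def2-TZVP//B3LYP-D3(BJ)/def2-SVP in the gas phase. The blind forecast of 22.0 kcal/mol for the barrier in electronic energy above the separated molecules at ωB97M-V/def2-TZVP//B3LYP-D3(BJ)/def2-SVP in the gas phase came out 5.7 kcal/mol too high. The whole step comes to a -39.0 kcal/mol reaction energy in electronic energy between the separate, relaxed molecules of the two sides at ωB97M-V/def2-TZVP//B3LYP-D3(BJ)/def2-SVP in the gas phase.

One question remains, and it concerns the bonding at the saddle point. The bond orders are of Wiberg's kind, in the IAO basis and the charges are IAO charges, at B3LYP-D3(BJ)/def2-SVP. Across the two partners, partner B has given up 0.13 e of charge at the transition state. The new bonds stand at a C5-C7 bond order of 0.41 at the transition state and an O9-C1 bond order of 0.22. The other three bonds in play stand at a C5-S3 bond order of 1.30, a C7-C1 bond order of 1.50 and an S3-O9 bond order of 1.14. How far has each new bond come? C5-C7 stands at 41% of its change in bond order, and O9-C1 stands at 24% of its change in bond order. On average the two forming bonds stand at 32% of their change in bond order. The blind forecast that the transition state would be central does not hold: the saddle point is early.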